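In `CC(C)/[CH:9]=[CH:5]/[CH2:3][SiH3:2]>>CC(C)[C@H:9]([CH:5]=[CH2:3])[SiH3:2]`, the bond to be made is Si2-C9 and the bond to be broken is Si2-C3. The step drawn here, read from left to right, is a 1,3-silyl shift of an allylsilane.

What does the reactant look like? It is an open chain with no ring. Its silyl group, the silicon Si2 carrying three hydrogens, is bonded to the methylene carbon C3. C3 is bonded to C5, and C5 is joined to C9 by a double bond, drawn trans. C5 bears one hydrogen; C9 bears one hydrogen and an isopropyl group.

Which atoms carry the changes? There are four: Si2, C3, C5 and C9. These three carbons form an unbranched unit. Si2 is bonded at one end of that unit, at C3, and the new bond lies at its other end, at C9. The isopropyl group stays on C9, and none of its bonds is among those that change.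

What happens between the two ends? C3-C5 rises to a double bond, and C5-C9 drops to a single bond. No carbon-carbon bond forms or breaks, so the carbon chain stays whole, and every hydrogen stays on its own atom.

What is new in the product, `[CH2:3]=[CH:5][C@H:9]([SiH3:2])C(C)C`? C9 now bears the silyl group as well as the isopropyl group, one hydrogen and C5, and it is a stereocentre, drawn with one definite configuration. C3 is now a terminal methylene carbon bearing two hydrogens.

Both barriers are electronic energies in the gas phase, counted from the reactant at its lowest located minimum, on geometries from B3LYP-D3(BJ)/def2-SVP. From B3LYP-D3(BJ)/def2-SVP to B3LYP-D3(BJ)/def2-TZVP this step's barrier goes from 51.0 kcal/mol to 49.8 kcal/mol: by -1.2 kcal/mol. For that change the class's median is -1.3 kcal/mol over 138 steps computed alike; eight of ten lie between -1.6 kcal/mol and -0.9 kcal/mol; this step lies inside that span. For a next step of this class computed alike: add the class's median to the barrier at B3LYP-D3(BJ)/def2-SVP and allow for 0.4 kcal/mol: in eight of ten or more of these steps the sum lay that near the barrier at B3LYP-D3(BJ)/def2-TZVP. This step's own sum, 49.7 kcal/mol, misses its barrier at B3LYP-D3(BJ)/def2-TZVP by 0.1 kcal/mol: within the allowance; without the median added the miss is 1.2 kcal/mol; this step is one of the 138 steps counted.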